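What is the barrier of the step `CC(=O)[C:5]([CH:1]=[CH2:2])=[CH2:8].COC(=O)C[CH:4]=[O:6]>>COC(=O)C[C@H:4]1[CH2:8][C:5](C(C)=O)=[CH:1][CH2:2][O:6]1`, given that one saddle point can be quoted as several numbers?

Start with the groups on the reacting atoms. In the diene `[CH2:2]=[CH:1][C:5](=[CH2:8])C(C)=O`, C5 carries the acetyl group and is bonded to two further carbons: the methylene end C8 through a double bond and C1 through a single bond. C1 is in turn double-bonded to C2, the other methylene end, which carries only hydrogens. In the aldehyde `COC(=O)C[CH:4]=[O:6]`, C4 is double-bonded to O6 and carries one hydrogen and a methylene group, and that methylene group leads on to the ester group.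

Two bonds form, C8-C4 and C2-O6. C5-C1 rises to a double bond, and C8-C5, C1-C2 and C4-O6 each drop to a single bond. The product `COC(=O)C[C@H:4]1[CH2:8][C:5](C(C)=O)=[CH:1][CH2:2][O:6]1` holds a ring of six atoms, C4, C8, C5, C1, C2 and O6, with the acetyl group on C5 and the ester side chain on C4.

The step drawn here, read from left to right, is a hetero-Diels-Alder reaction of a diene with a heterodienophile.

At the transition state the reacting atoms form a ring of six atoms, and this transition state is exo.

Three questions stay open. How high is the saddle point? From which starting point is that height counted? How far does the figure move from one level to another on the same geometries?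

For the figures ahead, unless the sentence names something else, read every energy as electronic energy at ωB97M-V/def2-TZVP on geometries from B3LYP-D3(BJ)/def2-SVP in the gas phase and every barrier as measured from the separated molecules. The calculation gives a 22.5 kcal/mol barrier above the separated molecules, in electronic energy at ωB97M-V/def2-TZVP//B3LYP-D3(BJ)/def2-SVP in the gas phase.

The two partners can also meet ahead of the climb. Taken from that meeting, the step faces a 29.7 kcal/mol barrier above the complex of the two partners, in electronic energy at ωB97M-V/def2-TZVP//B3LYP-D3(BJ)/def2-SVP in the gas phase. How far apart do the two starting points lie on the level of the geometries themselves? Counted from the complex of the two partners the barrier in electronic energy at B3LYP-D3(BJ)/def2-SVP in the gas phase is 9.2 kcal/mol higher than counted from the separated molecules. Keep basis-set superposition in mind: with a double-zeta basis, partners that sit close use each other's basis functions, so the complex and the saddle point both come out a few kcal/mol too low relative to the separated molecules.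

Now the starting point returns to the separated molecules, the structures stay as they are, and the method changes. Level after level on the same structures (the saddle point and the minima on both sides, from B3LYP-D3(BJ)/def2-SVP), the barrier in electronic energy above the separated molecules in the gas phase reads 16.9 kcal/mol at B3LYP-D3(BJ)/def2-SVP, 24.4 kcal/mol at B3LYP/6-31G(d), 20.1 kcal/mol at B3LYP-D3(BJ)/def2-TZVP, 22.5 kcal/mol at M06-2X/def2-TZVP and 22.5 kcal/mol at ωB97M-V/def2-TZVP.

How far does each method stand from the one that produced the geometries? To begin with, in electronic energy in the gas phase, the change from B3LYP-D3(BJ)/def2-SVP to B3LYP/6-31G(d)//B3LYP-D3(BJ)/def2-SVP raises the barrier, counted from the separated molecules, by 7.5 kcal/mol. Next, in electronic energy in the gas phase, the change from B3LYP-D3(BJ)/def2-SVP to B3LYP-D3(BJ)/def2-TZVP//B3LYP-D3(BJ)/def2-SVP raises the barrier, counted from the separated molecules, by 3.2 kcal/mol. Finally, in electronic energy in the gas phase, the change from B3LYP-D3(BJ)/def2-SVP to M06-2X/def2-TZVP//B3LYP-D3(BJ)/def2-SVP raises the barrier, counted from the separated molecules, by 5.6 kcal/mol.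

Where does the step lead? It leads to the ring `COC(=O)C[C@H]1CC(C(C)=O)=CCO1`, and both ends of the path are minima.

The step has a reaction energy that comes to -24.4 kcal/mol between the minima at the two ends of the path, in electronic energy at B3LYP-D3(BJ)/def2-SVP in the gas phase.

It also has a reaction energy that comes to -26.7 kcal/mol between the minima at the two ends of the path, in electronic energy at ωB97M-V/def2-TZVP//B3LYP-D3(BJ)/def2-SVP in the gas phase.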